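Which bonds have to be made and broken when `[OH+]=C([CH:6]=[CH2:2])/[C:7](F)=[CH:5]/Cl>>OC1=[C:7](F)[C@@H:5](Cl)[CH2:2][CH+:6]1` runs from left to right?

The step drawn here, read from left to right, is a Nazarov cyclisation.

Take the bonds by their labels. C2-C5 forms, and it is the one new bond that the step has to make. C2-C6 drops to a single bond, and C7-C5 drops to a single bond. No bond breaks outright.

Now look at what carries those labels in the reactant. It is an open-chain cation. At its centre stands a carbon atom with no label, double-bonded to an oxygen that bears one hydrogen and the formal positive charge. That central carbon carries two arms. One arm is a vinyl group: C6 bears one hydrogen and is double-bonded to C2, a methylene end with two hydrogens. The other arm is a halogenated alkene: C7 bears fluorine and is double-bonded to C5, which bears one hydrogen and chlorine. The two arm ends, C2 and C5, are the atoms that join.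

The product holds a new five-membered carbocycle, closed by the C2-C5 bond. C2 is now a ring methylene, and C5 is a stereocentre bearing hydrogen and chlorine. C6 bears one hydrogen and the formal positive charge. C7 still bears fluorine and is now double-bonded to the formerly central carbon, which bears a neutral hydroxyl group.

Both barriers are electronic energies in the gas phase, counted from the reactant at its lowest located minimum, on geometries from B3LYP-D3(BJ)/def2-SVP.

Between M06-2X/def2-TZVP and ωB97M-V/def2-TZVP this step's barrier moves by -1.2 kcal/mol: from 22.7 kcal/mol to 21.5 kcal/mol.

The 130 steps of its class computed alike show -0.7 kcal/mol in the median for that change, eight of ten between -1.4 kcal/mol and -0.2 kcal/mol: this step lies inside that span.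

A next step of this class computed alike: its barrier at M06-2X/def2-TZVP plus the class's median, give or take 0.7 kcal/mol, is what to expect at ωB97M-V/def2-TZVP: it held in eight of ten or more of these steps.

For this step too the sum came within the allowance: 22.0 kcal/mol, 0.5 kcal/mol from its barrier at ωB97M-V/def2-TZVP; with nothing added the two barriers lie 1.2 kcal/mol apart; this step is one of the 130 steps counted.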